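`Clc1ccccc1[C:8]#[N+:1][O-:3].C[C:5]#[C:9]Br>>C[c:5]1[c:8](-c2ccccc2Cl)[n:1][o:3][c:9]1Br`

`CC(C)[C:8]#[N+:1][O-:3].C[C:5]#[C:9]Br>>CC(C)[c:8]1[n:1][o:3][c:9](Br)[c:5]1C`

The pair shown is made of two reactions of a single class: each time, from left to right as drawn, a 1,3-dipolar cycloaddition of a nitrile oxide to an alkyne.

The single change between the two structures is the group on C8: a 2-chlorophenyl group in the 2-chlorophenyl member, an isopropyl group in the isopropyl member. The left-hand side of each reaction holds two molecules. One is the nitrile oxide, with C8 triply bonded to N1, N1 bonded to O3, a positive formal charge on N1 and a negative formal charge on O3. The other, identical in both members, is an alkyne with a triple bond between C5 and C9, a methyl group on C5 and a bromine atom on C9. The right-hand side holds one molecule, a ring of five atoms in the sequence C8, N1, O3, C9, C5. Two bonds are new there: C8-C5 forms, and O3-C9 forms. C8-N1 drops to a double bond, C5-C9 drops to a double bond, and the formal charges on N1 and O3 are gone. The changed group stands directly on C8 on both sides, an atom whose bonds change: on the left-hand side it is joined to C8 beside N1, and on the right-hand side beside N1 and C5 in the ring. In the 2-chlorophenyl member, the chlorine atom stands further off, on the phenyl carbon next to the one bonded to C8.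

A reaction energy is, for both members, the difference between the separate, relaxed molecules of the two sides, left-hand side subtracted from right-hand side; structures are not part of the comparison: reactants and products are those optimised at B3LYP-D3(BJ)/def2-SVP for both levels; the four reaction energies are electronic energies, computed for the gas phase; lower means more negative or less positive, and a lower member is named only where the two differ by more than 1.0 kcal/mol. Taken at B3LYP-D3(BJ)/def2-SVP, the reaction energy is -79.7 kcal/mol in the 2-chlorophenyl member's case and -81.5 kcal/mol in the isopropyl member's; the two differ by 1.8 kcal/mol, with the isopropyl member the lower. At ωB97M-V/def2-TZVP the reaction energy of the 2-chlorophenyl member is -84.9 kcal/mol and that of the isopropyl member -85.0 kcal/mol; the two differ by 0.1 kcal/mol: too close to call. The difference, the isopropyl member's reaction energy less the 2-chlorophenyl member's, is what a formal exchange would cost or give: the isopropyl member's reaction forwards together with the 2-chlorophenyl member's backwards. The step from B3LYP-D3(BJ)/def2-SVP to ωB97M-V/def2-TZVP changes the reaction energy of the 2-chlorophenyl member by -5.2 kcal/mol and that of the isopropyl member by -3.5 kcal/mol; the difference reads -1.8 kcal/mol at B3LYP-D3(BJ)/def2-SVP and -0.1 kcal/mol at ωB97M-V/def2-TZVP and so changes by 1.7 kcal/mol. The count for this class covers 245 pairs built from 172 reactions: signs aside, the median is 3.2 kcal/mol for a reaction energy's shift and 0.5 kcal/mol for a difference's change, and 1.1 kcal/mol bounds the change in eight pairs out of ten; of 156 pairs with a lower member at B3LYP-D3(BJ)/def2-SVP, that member is still the lower at ωB97M-V/def2-TZVP in 135, the other one in none, and the call is too close in 21; this pair was itself counted for the class. Given a further pair from this class, carry the difference at B3LYP-D3(BJ)/def2-SVP over unchanged; eight times out of ten the difference at ωB97M-V/def2-TZVP lies within 1.1 kcal/mol of that; the lower member stays the lower in 135 of 156 pairs that can be ranked; for a single reaction energy the median shift is 3.2 kcal/mol: at least twice a difference's 0.5 kcal/mol; whether either level is right in itself, these counts do not say. In this pair the difference changes by 1.7 kcal/mol, outside the rule's 1.1 kcal/mol; at B3LYP-D3(BJ)/def2-SVP the lower reaction energy belongs to the isopropyl member; at ωB97M-V/def2-TZVP the call is too close.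

How often such an estimate holds was counted on some computed cases of the class; for further cases it may hold less often.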